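In `NC(=O)/[CH:9]=[CH:7]/[CH:6]=[CH:5]/CCCC[CH:8]=[CH2:4]>>NC(=O)[C@H:9]1[CH2:4][C@@H:8]2CCCC[C@H:5]2[CH:6]=[CH:7]1`, the amide group sits on C9, and C7 and C6 carry only hydrogen. C5 carries a chain of four methylene groups that runs to C8, and C4 is the methylene end of the terminal double bond at C8.

Which bonds change? C5-C8 and C9-C4 form. C6-C7 rises to a double bond, while C5-C6, C7-C9 and C8-C4 each drop to a single bond. The product holds two fused six-membered rings, and the ring fusion at the saddle point is trans.

The step drawn here, read from left to right, is an intramolecular Diels-Alder reaction.

How high should the climb be, judged from the structures alone? The forecaster reasoned that the amide group left the diene somewhat electron-poor and that the terminal alkene had no activating group. It reasoned that neither partner would strongly polarize the other, so the barrier should lie close to that of an unactivated cycloaddition. The amide group should trim that barrier by stabilizing developing electron density at C9. The tether was thought to help mainly by keeping the ends near each other. The trans fusion should avoid eclipsing in the tether.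

And the end of the path? Trading two pi bonds for two sigma bonds should be strongly downhill. The forecaster expected part of that to be given back through the amide's lost conjugation with the diene and through the new bicyclic system.

What does the calculation say? From here on, unless something else is named, barriers are counted from the reactant at its lowest located minimum and given in electronic energy, in the gas phase, at ωB97M-V/def2-TZVP//B3LYP-D3(BJ)/def2-SVP. The climb comes out as a barrier of 29.5 kcal/mol at ωB97M-V/def2-TZVP//B3LYP-D3(BJ)/def2-SVP in the gas phase, in electronic energy, above the reactant at its lowest located minimum. The blind forecast of 26.0 kcal/mol for the barrier in electronic energy above the reactant at its lowest located minimum at ωB97M-V/def2-TZVP//B3LYP-D3(BJ)/def2-SVP in the gas phase turned out 3.5 kcal/mol too low.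

What does the kind of energy do to that figure? Zero-point energy is the vibrational energy that a molecule keeps even in its lowest state. With it, the step shows a barrier of 30.6 kcal/mol at ωB97M-V/def2-TZVP//B3LYP-D3(BJ)/def2-SVP in the gas phase, in electronic energy with zero-point energy, above the reactant at its lowest located minimum. Enthalpy brings a barrier of 29.2 kcal/mol at ωB97M-V/def2-TZVP//B3LYP-D3(BJ)/def2-SVP in the gas phase, in enthalpy, above the reactant at its lowest located minimum. Free energy brings a barrier of 34.0 kcal/mol at ωB97M-V/def2-TZVP//B3LYP-D3(BJ)/def2-SVP in the gas phase, in free energy (harmonic, 1 M), above the reactant at its lowest located minimum. The treatment of the low modes leads to a barrier of 32.9 kcal/mol at ωB97M-V/def2-TZVP//B3LYP-D3(BJ)/def2-SVP in the gas phase, in free energy (low modes after Grimme, 1 M), above the reactant at its lowest located minimum.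

What do other levels make of the same geometries? Level after level on the same structures (the saddle point and the minima on both sides, from B3LYP-D3(BJ)/def2-SVP), the barrier in electronic energy above the reactant at its lowest located minimum in the gas phase reads 24.1 kcal/mol at B3LYP-D3(BJ)/def2-SVP, 31.6 kcal/mol at B3LYP/6-31G(d), 27.4 kcal/mol at B3LYP-D3(BJ)/def2-TZVP, 22.1 kcal/mol at PBE0-D3(BJ)/def2-SVP and 29.5 kcal/mol at ωB97M-V/def2-TZVP.

What does a surrounding continuum do to the barrier? The barrier, counted from the reactant at its lowest located minimum, moves by 0.7 kcal/mol on the way from the gas phase into the SMD (solvation model based on density) continuum model of acetonitrile, at B3LYP-D3(BJ)/def2-SVP, in electronic energy: the two values count as about the same, and the barrier, counted from the reactant at its lowest located minimum, moves by 0.6 kcal/mol on the way from the gas phase into the SMD (solvation model based on density) continuum model of toluene, at B3LYP-D3(BJ)/def2-SVP, in electronic energy: the two values count as about the same.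

Where does the step lead? The path ends with a -34.5 kcal/mol reaction energy at ωB97M-V/def2-TZVP//B3LYP-D3(BJ)/def2-SVP in the gas phase, in electronic energy, between the minima at the two ends of the path. The calculation records a -42.4 kcal/mol reaction energy at ωB97M-V/def2-TZVP//B3LYP-D3(BJ)/def2-SVP in the gas phase, in electronic energy, between the reactant and the product, each at its lowest located minimum. The blind forecast of -36.0 kcal/mol for the reaction energy in electronic energy between the reactant and the product, each at its lowest located minimum at ωB97M-V/def2-TZVP//B3LYP-D3(BJ)/def2-SVP in the gas phase turned out 6.4 kcal/mol too high.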